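Start with the forecaster's first thought on seeing the structures: two strong carbon-hydrogen bonds would have to stretch at once, and that should be costly. Before you follow that thought further, read the drawing with me. Partner A is `[CH3:7][CH2:6]C=O`, which bears H7, H6, C6 and C7, and partner B is `[CH2:8]=[O:5]`, which bears O5 and C8. H7 sits on the methyl carbon C7, and H6 sits on C6, the carbon next to the aldehyde group. H7 moves over to C8 and H6 moves over to O5, so two bonds form and two bonds break. C6-C7 rises to a double bond, C8-O5 drops to a single bond, and the reacting atoms form a ring of six atoms.

What would you make of that with no computer at hand? The forecaster reasoned that the aldehyde group should ease the cost at C6. It expected that group to weaken the bond to H6 and to stabilise the new double bond by conjugation. The bond at C7 was thought to be an ordinary one with no such help. The forecaster inferred a figure for the barrier from these costs.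

And the shape of the saddle point? The forecaster judged the reaction to be roughly thermoneutral, so the transition state should sit near the middle of the path. Both breaking bonds should be stretched beyond their normal length, and neither should be broken yet at that point.

Now turn to the calculation. The path runs in one stage. How high is the climb? Energies are given in electronic energy at ωB97M-V/def2-TZVP//B3LYP-D3(BJ)/def2-SVP in the gas phase, unless something else is named, and a barrier is counted from the complex of the two partners. What does it take to bring the two partners into shape? First comes 49.2 kcal/mol of electronic energy to distort partner A into its transition-state shape at B3LYP-D3(BJ)/def2-SVP in the gas phase. Then comes 13.1 kcal/mol of electronic energy to distort partner B into its transition-state shape at B3LYP-D3(BJ)/def2-SVP in the gas phase. Against these stands an electronic interaction energy of -25.2 kcal/mol between the two distorted partners at the transition state at B3LYP-D3(BJ)/def2-SVP in the gas phase. The 49.2 kcal/mol of electronic energy to distort partner A, the 13.1 kcal/mol of electronic energy to distort partner B and the electronic interaction energy of -25.2 kcal/mol between them add up to the barrier of 37.1 kcal/mol in electronic energy above the separated molecules at B3LYP-D3(BJ)/def2-SVP in the gas phase. The step is measured here by a barrier of 46.7 kcal/mol in electronic energy above the complex of the two partners at ωB97M-V/def2-TZVP//B3LYP-D3(BJ)/def2-SVP in the gas phase. The blind forecast of 49.0 kcal/mol for the barrier in electronic energy above the complex of the two partners at ωB97M-V/def2-TZVP//B3LYP-D3(BJ)/def2-SVP in the gas phase came out 2.3 kcal/mol too high.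

Next, the bonds that break. On the methyl side, the stretch runs from H7-C7 at 1.10 Å at the reactant end of the path to H7-C7 at 1.31 Å at the transition state. The forecast of 1.38 Å for H7-C7 came out 0.07 Å too long, which counts as a hit. Beside the aldehyde group, you go from H6-C6 at 1.10 Å at the reactant end of the path to H6-C6 at 1.43 Å at the transition state. The forecast of 1.33 Å for H6-C6 came out 0.10 Å too short, which counts as a hit.

And the bonds that form? On the carbon side you find C8-H7 at 1.39 Å, and the path closes with C8-H7 at 1.11 Å at the product end of the path. For the hydrogen arriving at oxygen, the pair is O5-H6 at 1.16 Å at the transition state and O5-H6 at 0.97 Å at the product end of the path.

Fix the terms for the last questions: charges are IAO charges and bond orders are Wiberg bond orders in the IAO basis, at B3LYP-D3(BJ)/def2-SVP. Where does the charge go? Look at the orbitals: the gap from the HOMO of partner A to the LUMO of partner B at B3LYP-D3(BJ)/def2-SVP, 5.7 eV, is smaller than the gap from the HOMO of partner B to the LUMO of partner A at B3LYP-D3(BJ)/def2-SVP, 6.6 eV. Partner A has given up 0.20 e of charge at the transition state, and partner B has taken up 0.20 e of charge at the transition state. What about the two bonds that change order? The optimised structure has a bond order of 1.28 for C6-C7 at the transition state and a bond order of 1.33 for C8-O5. How far have the four others come? C8-H7 has covered 44% of the way to its product bond order, and O5-H6 has covered 63% of the way to its product bond order. On the breaking side, H7-C7 has covered 45% of the way to its product bond order, and H6-C6 has covered 62% of the way to its product bond order. The four forming and breaking bonds have made 54% of their change in bond order on average. The blind forecast that the transition state would be central holds: this is a central transition state.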